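Look with me at the groups on the reacting atoms of this step: `O=c1o[cH:7][cH:9][cH:6][cH:8]1.O=[N+]([O-])c1ccc([C:5]#[CH:2])cc1>>O=C1O[C@@H:7]2[CH:9]=[CH:6][C@H:8]1[CH:2]=[C:5]2c1ccc([N+](=O)[O-])cc1`. As drawn, from left to right, this step is a Diels-Alder reaction of a 2-pyrone with an alkyne.

Take the pyrone. It is a six-membered ring of five carbons and one oxygen, and the ring oxygen and the carbonyl carbon beside it make up an ester group within the ring. Where does that ester group touch the reacting atoms? At both ends: C7 carries the ring oxygen and one hydrogen, and C8 carries the carbonyl carbon and one hydrogen. Between them lie C9, bonded to C7, and C6, bonded to C8, with one hydrogen on each.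

Now the alkyne. You have C2, the terminal carbon with its one hydrogen, and C5, which bears a benzene ring. That benzene ring has a nitro group at the position opposite C5.

What is new on the product side? Two bonds form: C8-C2 and C7-C5. The product is a single bicyclic molecule in which three bridges join C7 and C8: the oxygen and carbonyl carbon of the ester group, the pair C9 and C6, and the pair C5 and C2.

Which bonds are gone? None, as drawn. What changes instead is the order of four bonds in the drawing. C8-C6 drops to a single bond, C9-C7 drops to a single bond, C6-C9 rises to a double bond, and C2-C5 drops to a double bond.

One set of geometries, optimised at B3LYP-D3(BJ)/def2-SVP, serves both levels; by reaction energy is meant the difference between the separate, relaxed molecules of the two sides; the energies are electronic, in the gas phase. The reaction energy of this step is -36.2 kcal/mol at B3LYP-D3(BJ)/def2-SVP, -38.6 kcal/mol at ωB97M-V/def2-TZVP: a shift of -2.4 kcal/mol. Within the class, over 389 counted steps, the shift has its median at -2.1 kcal/mol; -3.2 kcal/mol to -1.2 kcal/mol holds eight of ten; among those counted, this step lies inside that span. With a further step of this class in hand, take 2.1 kcal/mol off its reaction energy at B3LYP-D3(BJ)/def2-SVP to estimate the one at ωB97M-V/def2-TZVP, with a margin of 1.1 kcal/mol, as far as that span reaches from the median; the margin is on the shift between the two levels alone, not on how accurate either level is. Worked on this step, -36.2 kcal/mol less 2.1 kcal/mol makes -38.3 kcal/mol, where ωB97M-V/def2-TZVP gives -38.6 kcal/mol, a gap of 0.3 kcal/mol, inside the margin.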